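`C=[C:5](C)/[C:2](N)=[C:8](/N)[NH:6]N`

N6-C5 forms, C2-C5 breaks and N6-C8 breaks in the reaction `C=[C:5](C)/[C:2](N)=[C:8](/N)[NH:6]N>>C=[C:5](C)[NH:6]N.N[C:2]#[C:8]N`. In this step a carbon-nitrogen bond forms, a carbon-carbon bond breaks, a carbon-nitrogen bond breaks and a carbon-carbon double bond becomes a triple bond; the steps of its class, steps that start from one molecule, taken from a public data set and computed anew, all share this pattern of bonds between the same elements. For the class it counts which bonds change and which of them share an atom, nothing else in the molecule; no member has more than 10 non-hydrogen atoms.

What is the reactant? It is a single open chain, a diene: a methylene end doubly bonded to C5 and the double bond C8-C2, joined by the single bond C2-C5.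

What sits at the reacting atoms? C5 bears a methyl group as well as its methylene end. C2 bears one amino group. C8 bears a second amino group and N6. N6 bears one hydrogen and a further amino group: a hydrazine unit on C8.

How are the reacting atoms arranged at the saddle point? N6, C5, C2 and C8 form a ring of four atoms there.

What comes out? Two separate molecules. One is new by the N6-C5 bond: C5 now bears N6 where it bore C2, and the molecule is a hydrazine with an isopropenyl group on N6. The other is new by its triple bond C8-C2, with one amino group on each carbon: diaminoacetylene.

Electronic energies in the gas phase, barriers from the minimum at the reactant end of the path; both levels on geometries from B3LYP-D3(BJ)/def2-SVP.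

From B3LYP/def2-SVP to B3LYP-D3(BJ)/def2-SVP this step's barrier goes from 84.0 kcal/mol to 83.3 kcal/mol: by -0.7 kcal/mol. For that change the class's median is -0.1 kcal/mol over 56 steps computed alike; eight of ten lie between -1.1 kcal/mol and +0.5 kcal/mol; this step lies inside that span. A small median move, -0.1 kcal/mol: the allowance is what to mind; the barrier at B3LYP-D3(BJ)/def2-SVP of a next step computed alike is estimated by its barrier at B3LYP/def2-SVP with the class's median added, give or take 1.0 kcal/mol: the sum lay that near in eight of ten or more of the steps counted. With nothing added this step's barriers at B3LYP/def2-SVP and at B3LYP-D3(BJ)/def2-SVP lie 0.7 kcal/mol apart; the class's median added gives a sum of 83.9 kcal/mol, 0.6 kcal/mol away: within the allowance. This step is itself among the 56 steps counted.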